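`C[C:5](C(F)(F)F)=[CH2:10].Fc1c(F)c(F)c([C:3](=[O:2])[O:1][OH:8])c(F)c1F>>C[C@@:5]1(C(F)(F)F)[CH2:10][O:8]1.Fc1c(F)c(F)c([C:3]([OH:2])=[O:1])c(F)c1F`

`C[C:5](CC#N)=[CH2:10].Fc1c(F)c(F)c([C:3](=[O:2])[O:1][OH:8])c(F)c1F>>C[C@@:5]1(CC#N)[CH2:10][O:8]1.Fc1c(F)c(F)c([C:3]([OH:2])=[O:1])c(F)c1F`

One class holds both reactions shown: taken from left to right as drawn, either one is an epoxidation of an alkene by a peracid (the Prilezhaev reaction).

Same in both: the oxidant, a peracid with C3 on a pentafluorophenyl ring. C3 carries O2 as its carbonyl oxygen and also carries O1; O1 carries O8, and O8 carries H8.

Left-hand side of the trifluoromethyl member: that peracid plus an alkene with its double bond between C5 and C10. C10 is a methylene end, and C5 bears a methyl group and the trifluoromethyl group. Left-hand side of the cyanomethyl member: the peracid plus an alkene with the cyanomethyl group on C5 in that position.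

Right-hand side of each member: an epoxide and a carboxylic acid. The epoxide is a three-membered ring of two carbons and one oxygen. In the acid, O1 is the carbonyl oxygen and O2 the hydroxyl oxygen.

New on the right, for both members: C10-O8, C5-O8 and H8-O2. Gone: O8-H8 and O8-O1. C10-C5 drops to a single bond. O1-C3 rises to a double bond. C3-O2 drops to a single bond.

The group that changes from member to member is the one on C5, and C5 is an atom whose bonds change. It is bonded directly to C5 on both sides: at an alkene carbon on the left, at a ring carbon on the right. In the cyanomethyl member, a methylene carbon links C5 to the cyano group.

Only the level changes; the reaction energies stay electronic and in the gas phase; reactants and products keep the structures optimised at B3LYP-D3(BJ)/def2-SVP, at whichever level their energy is computed; for both members the reaction energy is taken between the separate, relaxed molecules of the two sides, right-hand side less left-hand side; a difference of 1.0 kcal/mol or less is too close to call; above that, the lower reaction energy is the more negative or less positive one.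

For the reaction energy at B3LYP/def2-SVP the calculation returns -49.6 kcal/mol for the trifluoromethyl member and -51.0 kcal/mol for the cyanomethyl member; the difference comes to 1.4 kcal/mol, and the lower value belongs to the cyanomethyl member.

The trifluoromethyl member's reaction energy at B3LYP-D3(BJ)/def2-SVP amounts to -49.6 kcal/mol, the cyanomethyl member's to -50.9 kcal/mol: the cyanomethyl member is lower in reaction energy by 1.3 kcal/mol.

Subtracting the trifluoromethyl member's reaction energy from the cyanomethyl member's gives the energy of a formal exchange: the cyanomethyl member's reaction forwards, the trifluoromethyl member's backwards.

On going from B3LYP/def2-SVP to B3LYP-D3(BJ)/def2-SVP the reaction energy of the trifluoromethyl member shifts by 0.0 kcal/mol, the one of the cyanomethyl member by +0.1 kcal/mol; the difference was -1.4 kcal/mol and becomes -1.3 kcal/mol: a change of 0.1 kcal/mol.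

Within the class (756 counted pairs from 492 reactions), a pair's difference changes by a median of 0.1 kcal/mol, against 0.1 kcal/mol for a reaction energy alone, both as sizes; in eight pairs out of ten the change is 0.2 kcal/mol or less; a lower member can be named at B3LYP/def2-SVP in 426 pairs: at B3LYP-D3(BJ)/def2-SVP the same member is lower in 410, the other in none, and the call is too close in 16; this pair is one of the pairs counted for the class.

For a pair of the class that was not counted, take the difference at B3LYP-D3(BJ)/def2-SVP to be its value at B3LYP/def2-SVP: within 0.2 kcal/mol of that value eight times out of ten; of the 426 ranked pairs the ranking survives in 410; for a single reaction energy the median shift, 0.1 kcal/mol, is not above the 0.1 kcal/mol by which a difference changes; agreement between the two settings is counted; the accuracy of either level is a separate matter.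

Held against that rule, this pair's difference changes by 0.1 kcal/mol, within the rule's 0.2 kcal/mol; the cyanomethyl member stays the lower member, at B3LYP/def2-SVP and at B3LYP-D3(BJ)/def2-SVP.

How often such an estimate holds was counted on some computed cases of the class; for further cases it may hold less often.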